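Both sides of each step below carry the same atoms and the same bonds, and the end form is drawn exactly as the start form is drawn. The first case is `c1cccc2n([cH:6][c:8]([c:3]12)-[c:5]1[cH:7]nc[n:1]1[CH3:2])Cc1ccc(cc1)C(NO)=O`, molecule A, where C5-C8 joins an imidazole ring to the pyrrole part of an indole, and the indole nitrogen carries a benzyl group that ends in a hydroxamic acid. Of the four atoms beside the axis of molecule A, C3 belongs to a fused ring, C6 bears a hydrogen, N1 bears a methyl group and C7 bears a hydrogen. The second case is `n1c[c:9]2c(n1-c1ccc(cc1)F)nc[cH:13][c:10]2-[c:12]1[cH:11]ncn[c:14]1[CH3:16]`, molecule B, where C12-C10 joins a pyrimidine ring to the pyridine part of a fused bicycle, and a fluorophenyl group sits on the pyrazole nitrogen of that bicycle. Around C12-C10 of molecule B, C11 bears a hydrogen, C14 bears a methyl group, C13 bears a hydrogen and C9 belongs to a fused ring. The third case is `c1cc[cH:22][c:23](-[c:19]2[c:24]3sc(cc3cc[cH:18]2)CNCCCC(O)=O)[c:20]1[CH3:17]`, molecule C, where C23-C19 joins a benzene ring to the benzene part of a benzothiophene, and the thiophene part carries an amine chain that ends in a carboxylic acid. Around C23-C19 of molecule C, C24 belongs to a fused ring, C18 bears a hydrogen, C20 bears a methyl group and C22 bears a hydrogen. Each shows a biaryl-type turn through the plane. How do the barriers rank across this set? The energies and coordinates rest on the neural network potential OrbMol v2. Each path is followed from one minimum over a saddle to the next minimum, and the ring bearing the methyl group is the one that turns against its fused partner. The twist of one ring against the other of molecule A goes from about 40° in the first minimum to 0° at the saddle point and to about 45° in the second minimum. At the transition state N1 of molecule A faces C6 and C7 faces C3. Where N1 of molecule A passes C6, the nearest approach is H2···H6 at 2.22 Å. The angle between the two ring planes of molecule B goes from about 55° in the first minimum to 0° at the saddle point and to about 55° in the second minimum. Going through the plane brings C14 of molecule B past C13 and C11 past C9. Where C14 of molecule B passes C13, the nearest approach is H16···H13 at 1.98 Å. In the first minimum the angle between the two ring planes of molecule C is about 55°, at the saddle point 1°, in the second minimum about 70°. At the transition state C20 of molecule C faces C18 and C22 faces C24. Where C20 of molecule C passes C18, the nearest approach is H17···H18 at 1.91 Å. The potential stands in for ωB97M-V in def2-TZVPD. The energy profiles of the paths come next. Gas-phase electronic energy is meant, counted from the starting form. The first turn passes a saddle point 2.0 kcal/mol above the start for molecule A, and the second turn passes a saddle point 8.9 kcal/mol above the start for molecule B. The third turn climbs a 15.6 kcal/mol barrier for molecule C. Each barrier comes from one starting conformer only. The end minus the start of molecule A comes to 0.1 kcal/mol, and the two count as level. The end minus the start of molecule B is 0.0 kcal/mol, too little to call one the lower. One way over the top was located for each molecule, and more may exist. The end of molecule C lies at 0.3 kcal/mol against the start, which counts as level. Ranked by rising barrier: molecule A, molecule B, molecule C. The benzyl group, the fluorophenyl group and the amine chain all lie at a distance from the turning bond in these drawings, and the fused partners carry different heteroatoms. The molecules differ in more than the groups beside the axis.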